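I start from the bonds in `O=[C:2]=[C:7](F)F.CC[C:3]#[C:1]C(F)F>>CC[C:3]1=[C:1](C(F)F)[C:2](=O)[C:7]1(F)F`: C7-C3 forms and C2-C1 forms. No drawn bond breaks. C7-C2 drops to a single bond. C1-C3 is a triple bond on the left and a double bond on the right. C7 carries two fluorines, and C2 keeps its oxygen. C3 carries the ethyl group, and C1 carries the difluoromethyl group. The product as drawn holds a four-membered ring of carbons.

As drawn, from left to right, this step is a [2+2] cycloaddition of a ketene with an alkyne to a cyclobutenone.

Now my questions. How high is the climb to the saddle point? Is that one number at all? What happens to it when I count another kind of energy, change the method on the same geometries, or place the molecules in a continuum?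

I fix my convention now: the setting, unless another is named: electronic energy, ωB97M-V/def2-TZVP//B3LYP-D3(BJ)/def2-SVP, the gas phase, with a barrier measured from the complex of the two partners. The calculation gives a barrier of 9.9 kcal/mol in electronic energy above the complex of the two partners at ωB97M-V/def2-TZVP//B3LYP-D3(BJ)/def2-SVP in the gas phase.

I keep that saddle point and change only the kind of energy. Zero-point energy comes in, and I land on a barrier of 9.6 kcal/mol in electronic energy with zero-point energy above the complex of the two partners at ωB97M-V/def2-TZVP//B3LYP-D3(BJ)/def2-SVP in the gas phase. The enthalpy of activation is the enthalpy of the saddle point minus the enthalpy of the minimum it starts from, at constant pressure and with thermal motion included. For this step I write down a barrier of 8.7 kcal/mol in enthalpy above the complex of the two partners at ωB97M-V/def2-TZVP//B3LYP-D3(BJ)/def2-SVP in the gas phase. Free energy is next, with a barrier of 11.6 kcal/mol in free energy (harmonic, 1 atm) above the complex of the two partners at ωB97M-V/def2-TZVP//B3LYP-D3(BJ)/def2-SVP in the gas phase. The low modes are the next thing to treat. That treatment brings a barrier of 10.9 kcal/mol in free energy (low modes after Grimme, 1 atm) above the complex of the two partners at ωB97M-V/def2-TZVP//B3LYP-D3(BJ)/def2-SVP in the gas phase. Then I switch the standard state. The harmonic value becomes a barrier of 11.6 kcal/mol in free energy (harmonic, 1 M) above the complex of the two partners at ωB97M-V/def2-TZVP//B3LYP-D3(BJ)/def2-SVP in the gas phase. The Grimme value becomes a barrier of 10.9 kcal/mol in free energy (low modes after Grimme, 1 M) above the complex of the two partners at ωB97M-V/def2-TZVP//B3LYP-D3(BJ)/def2-SVP in the gas phase.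

Now I hold the geometries and swap the method. The barrier in electronic energy above the complex of the two partners in the gas phase, always with the saddle point and the minima on both sides as optimised at B3LYP-D3(BJ)/def2-SVP, comes to 7.5 kcal/mol at B3LYP-D3(BJ)/def2-SVP, 9.6 kcal/mol at M06-2X/def2-TZVP, 9.7 kcal/mol at ωB97X-D/def2-TZVP and 9.9 kcal/mol at ωB97M-V/def2-TZVP. I take the differences one at a time. Going from B3LYP-D3(BJ)/def2-SVP to M06-2X/def2-TZVP//B3LYP-D3(BJ)/def2-SVP, in electronic energy in the gas phase, raises the barrier, counted from the complex of the two partners, by 2.1 kcal/mol. Going from B3LYP-D3(BJ)/def2-SVP to ωB97X-D/def2-TZVP//B3LYP-D3(BJ)/def2-SVP, in electronic energy in the gas phase, raises the barrier, counted from the complex of the two partners, by 2.2 kcal/mol.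

Solvent comes last. I begin with one medium. Going from the gas phase to a conductor-like polarizable continuum model of acetonitrile at B3LYP-D3(BJ)/def2-SVP, in electronic energy, lowers the barrier, counted from the complex of the two partners, by 1.8 kcal/mol. A second variant comes next. Going from the gas phase to the SMD (solvation model based on density) continuum model of acetonitrile at B3LYP-D3(BJ)/def2-SVP, in electronic energy, lowers the barrier, counted from the complex of the two partners, by 1.9 kcal/mol. Then I change the medium. Going from the gas phase to a conductor-like polarizable continuum model of toluene at B3LYP-D3(BJ)/def2-SVP, in electronic energy, moves the barrier, counted from the complex of the two partners, by 0.9 kcal/mol: the two values count as about the same. One more variant remains. Going from the gas phase to the SMD (solvation model based on density) continuum model of toluene at B3LYP-D3(BJ)/def2-SVP, in electronic energy, lowers the barrier, counted from the complex of the two partners, by 1.1 kcal/mol.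

Where does the step lead? The path ends with a -68.6 kcal/mol reaction energy in electronic energy between the minima at the two ends of the path at B3LYP-D3(BJ)/def2-SVP in the gas phase. The reaction shows a -70.3 kcal/mol reaction energy in electronic energy between the minima at the two ends of the path at ωB97M-V/def2-TZVP//B3LYP-D3(BJ)/def2-SVP in the gas phase.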